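What barrier does `C=C/[CH:1]=[C:4](N(C)C)\[CH:9]=[CH:5]/[CH3:7]>>C=C[CH2:1]/[C:4](N(C)C)=[CH:9]\[CH:5]=[CH2:7]` face, and what does its transition state look like?

On seeing these structures the forecaster pictured a cyclic transition state with H7 bridging the two ends of the carbon chain. Before we follow that thought, let us read the drawing together, because everything else rests on it. The chain runs C1, C4, C9, C5, C7. C1 carries the vinyl group, C4 carries the dimethylamino group, and C7 is a methyl carbon holding H7. Going from left to right, H7-C7 breaks and H7-C1 forms. C7-C5 rises to a double bond and C9-C4 rises to a double bond, while C5-C9 drops to a single bond and C4-C1 drops to a single bond.

The step drawn here, read from left to right, is a [1,5]-sigmatropic hydrogen shift.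

Now back to the forecaster, who had only this drawing to work from. The forecaster reasoned that the migrating hydrogen should carry partial protonic character. It argued that the dimethylamino group on C4 would push electron density into the chain and stabilise the transition state a little. That should lower the barrier somewhat. The forecaster also thought that the vinyl group would lose its conjugation once C1 became tetrahedral, and it reasoned that this would push the transition state slightly toward the product side. The forecaster judged that the new bond at C1 should be somewhat further formed than the one at C7 would be broken, since C1 was the secondary terminus. The hydrogen was expected to sit nearly equidistant between the two ends, with the forming bond a touch shorter than the breaking one. The transition state as a whole was expected to be central.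

With those thoughts in hand, let us turn to the calculation and take one question at a time. For the energies, unless something else is named, barriers are counted from the reactant at its lowest located minimum and given in electronic energy, in the gas phase, at B3LYP-D3(BJ)/def2-TZVP//B3LYP-D3(BJ)/def2-SVP.

The climb comes out as a 38.9 kcal/mol barrier at B3LYP-D3(BJ)/def2-TZVP//B3LYP-D3(BJ)/def2-SVP in the gas phase, in electronic energy, above the reactant at its lowest located minimum.

The blind forecast of 31.0 kcal/mol for the barrier in electronic energy above the reactant at its lowest located minimum at B3LYP-D3(BJ)/def2-TZVP//B3LYP-D3(BJ)/def2-SVP in the gas phase came out 7.9 kcal/mol too low.

For the step as a whole, the computed figure is a 4.8 kcal/mol reaction energy at B3LYP-D3(BJ)/def2-TZVP//B3LYP-D3(BJ)/def2-SVP in the gas phase, in electronic energy, between the reactant and the product, each at its lowest located minimum.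

Next, the geometry at the top of the climb. The structure there carries a single imaginary frequency of 1545i cm-1. H7-C1 makes up 51% of the stretching of the two forming and breaking bonds in the imaginary mode, and H7-C7 makes up 49% of the stretching of the two forming and breaking bonds in the imaginary mode.

Take the bond that forms. The transition state holds an H7-C1 distance of 1.47 Å at the transition state, and the path ends with an H7-C1 distance of 1.10 Å at the product end of the path.

The blind forecast of 1.40 Å for H7-C1 at the transition state came out 0.07 Å too short, which counts as a hit.

Now move over to the methyl carbon, where the path starts with an H7-C7 distance of 1.10 Å at the reactant end of the path and reaches an H7-C7 distance of 1.41 Å at the transition state.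

The forecast of 1.44 Å for H7-C7 came out 0.03 Å too long, which counts as a hit.

Set the two distances side by side and you get this: H7-C1 at the transition state, 1.47 Å, is longer than H7-C7, 1.41 Å. The forecaster's guess that the forming bond would be a touch shorter than the breaking one did not hold.

Distances are one way of describing the saddle point, and bond orders are another. Here, the charges are IAO charges and the bond orders are of Wiberg's kind, in the IAO basis, at B3LYP-D3(BJ)/def2-SVP. The hydrogen's two bonds appear as H7-C1 with a bond order of 0.42 at the transition state and H7-C7 with a bond order of 0.47. Along the carbon chain, the same structure has C7-C5 with a bond order of 1.39 and C9-C4 with a bond order of 1.37. Beside them stand C5-C9 with a bond order of 1.43 and C4-C1 with a bond order of 1.20.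

As for the course of the reaction, the path runs in one stage, and along the path H7-C7 and H7-C1 change together. H7-C1 stands at 46% of its change in bond order at the transition state, and H7-C7 stands at 51% of its change in bond order. On average the two forming and breaking bonds stand at 48% of their change in bond order.

That brings us to the look of the transition state, the second half of your question.

The blind forecast that the transition state would be central holds: the transition state is central.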